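In the step `C/[N:9]=[N+:7](\C)[N-:1]c1ccccc1F.Cl[C:3]#[CH:5]>>C[N:9]1[N:7](C)[N:1](c2ccccc2F)[CH:5]=[C:3]1Cl`, which bonds change, how far does the barrier depend on the calculation, and what allowance does a next step of the class call for?

As drawn, from left to right, this step is a 1,3-dipolar cycloaddition of an azimine to an alkyne.

Two bonds have to be made, N9-C3 and N1-C5. None has to be broken outright. N9-N7 drops to a single bond, and C3-C5 goes from a triple bond to a double bond.

The azimine `C/[N:9]=[N+:7](\C)[N-:1]c1ccccc1F` is an open chain of three nitrogen atoms. N9 carries a methyl group and is double-bonded to N7. N7, in the middle of the chain, carries a second methyl group and the formal positive charge. N1, at the other end of the chain, carries the formal negative charge and a fluorophenyl group: a benzene ring joined to N1 through one carbon, with a fluorine atom on the neighbouring ring carbon. The two formal charges cancel, so the molecule is neutral.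

The alkyne `Cl[C:3]#[CH:5]` has two carbon atoms: C3 bears the chlorine atom and C5 bears the hydrogen atom. As drawn, N9 bonds to the chlorine-bearing C3, and N1 bonds to the hydrogen-bearing C5. At the saddle point the reacting atoms N9, N7, N1, C5 and C3 form a ring of five atoms.

New in the product `CN1C(Cl)=CN(c2ccccc2F)N1C` is a five-membered ring that holds the three nitrogen atoms and both former alkyne carbons. The formal charges are gone: each ring nitrogen bears three single bonds. The chlorine atom, the hydrogen atom, both methyl groups and the fluorophenyl group stay on the atoms that carried them.

Gas phase, electronic energies, barriers from the separated molecules; the geometries come from B3LYP-D3(BJ)/def2-SVP.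

This step's barrier is 15.4 kcal/mol at B3LYP-D3(BJ)/def2-SVP and 21.3 kcal/mol at ωB97M-V/def2-TZVP: it moves by +5.9 kcal/mol.

For that change the class's median is +6.0 kcal/mol over 255 steps computed alike; eight of ten lie between +3.8 kcal/mol and +7.3 kcal/mol; this step lies inside that span.

In eight of ten or more of these steps the class's median, added to the barrier at B3LYP-D3(BJ)/def2-SVP, gave the barrier at ωB97M-V/def2-TZVP to within 2.2 kcal/mol: on a next step of the class computed alike allow for that much.

This step's own sum, 21.4 kcal/mol, misses its barrier at ωB97M-V/def2-TZVP by 0.1 kcal/mol: within the allowance.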